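Which of the two bonds that close this ring is under way at the saddle point, and how far has it come? The reaction as drawn is `CC(=O)[C:9]#[N+:6][N-:1]C.CCN(C)[C:3]#[N:5]>>CCN(C)[c:3]1[n:1](C)[n:6][c:9](C(C)=O)[n:5]1`. The step drawn here, read from left to right, is a 1,3-dipolar cycloaddition of a nitrile imine to a cyano group. Partner A is `C[N-:1][N+:6]#[C:9]C(C)=O`, which bears N1, N6 and C9, and partner B is `CCN(C)[C:3]#[N:5]`, which bears C3 and N5. In partner A, N1 carries a methyl group and the formal negative charge, N6 carries the formal positive charge and is triple-bonded to C9, and C9 bears the acetyl group. In partner B, C3 is triple-bonded to N5 and bears a nitrogen with an ethyl and a methyl group. Two bonds form, C9-N5 and N1-C3. In the product, C3, N1, N6, C9 and N5 make up a ring of five atoms, and C9-N6 and N5-C3, both drawn triple in the reactants, are ring bonds there.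

Do the two new bonds advance evenly, or does one run ahead? The saddle point shows 1.98 Å for C9-N5 and 2.74 Å for N1-C3 at the transition state, and the product has C9-N5 at 1.37 Å at the product end of the path and N1-C3 at 1.37 Å. By bond order is meant the Wiberg bond order in the IAO basis, by charge the IAO charge, at B3LYP-D3(BJ)/def2-SVP. The bonds drawn triple stand at a bond order of 1.92 for C9-N6 at the transition state and a bond order of 2.51 for N5-C3. Of the new bonds, C9-N5 stands at 26% of its change in bond order, while N1-C3 stands at 7% of its change in bond order. Along the path C9-N5 changes before N1-C3. In the calculation, the transition state is early, and the path has a single stage.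

Which partner gives electrons? Here partner B has given up 0.12 e of charge at the transition state, and partner A has taken up 0.12 e of charge at the transition state. Among the frontier orbitals, the gap from the HOMO of partner B to the LUMO of partner A at B3LYP-D3(BJ)/def2-SVP, 5.1 eV, is smaller than the gap from the HOMO of partner A to the LUMO of partner B at B3LYP-D3(BJ)/def2-SVP, 7.4 eV.

What does it cost to bend each partner into shape? Unless the sentence names something else, read every energy as electronic energy at ωB97M-V/def2-TZVP on geometries from B3LYP-D3(BJ)/def2-SVP in the gas phase and every barrier as measured from the separated molecules. The electronic distortion energy of partner A at B3LYP-D3(BJ)/def2-SVP in the gas phase, 14.6 kcal/mol, is larger than that of partner B, 1.5 kcal/mol. Against these costs stands an electronic interaction energy of -15.4 kcal/mol between the two distorted partners at the transition state at B3LYP-D3(BJ)/def2-SVP in the gas phase.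

How high is the step, then? The calculation gives a barrier that comes to 6.1 kcal/mol above the separated molecules, in electronic energy at ωB97M-V/def2-TZVP//B3LYP-D3(BJ)/def2-SVP in the gas phase. Where does it end? Its end comes with a reaction energy that comes to -87.6 kcal/mol between the separate, relaxed molecules of the two sides, in electronic energy at ωB97M-V/def2-TZVP//B3LYP-D3(BJ)/def2-SVP in the gas phase.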